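`c1ccc([C:9]#[N+:4][CH2-:6])cc1.Fc1cccc([C:5]#[CH:1])c1>>Fc1cccc([C:5]2=[CH:1][CH2:6][N:4]=[C:9]2c2ccccc2)c1`

`c1ccc([C:9]#[N+:4][CH2-:6])cc1.Fc1c(F)c(F)c([C:5]#[CH:1])c(F)c1F>>Fc1c(F)c(F)c([C:5]2=[CH:1][CH2:6][N:4]=[C:9]2c2ccccc2)c(F)c1F`

As drawn, from left to right, either reaction is a 1,3-dipolar cycloaddition of a nitrile ylide to an alkyne.

Both reactions start from the same nitrile ylide, `[CH2-:6][N+:4]#[C:9]c1ccccc1`. A phenyl group stands on C9, C9 is triply bonded to N4, which carries the formal positive charge, and N4 is bonded to C6, a methylene end with the formal negative charge. The partner in each reaction is a terminal alkyne in which C1 carries the hydrogen and C5 carries an aryl group. In both reactions two bonds form, C9-C5 and C6-C1, and no bond breaks as drawn. The C5-C1 triple bond of the alkyne appears as a double bond in the product, and the carbon-nitrogen triple bond of the ylide also appears as a double bond.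

The one change lies in the aryl group on C5. In the 3-fluorophenyl member, `[CH:1]#[C:5]c1cccc(F)c1`, that ring bears a single fluorine, meta to the ring carbon bonded to C5. In the pentafluorophenyl member, `[CH:1]#[C:5]c1c(F)c(F)c(F)c(F)c1F`, all five open ring positions bear fluorine. In both members the group is bonded directly to C5, an atom at one end of the new bond C9-C5.

Each product, `Fc1cccc([C:5]2=[CH:1][CH2:6][N:4]=[C:9]2c2ccccc2)c1` and `Fc1c(F)c(F)c([C:5]2=[CH:1][CH2:6][N:4]=[C:9]2c2ccccc2)c(F)c1F`, has a five-membered ring of C5, C1, C6, N4 and C9. The phenyl group stands on C9, the aryl group of the member on C5, and C6 is a methylene carbon.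

The geometries come from B3LYP-D3(BJ)/def2-SVP for both levels; at 1.0 kcal/mol or less a gap counts as too close to call; the two barriers have the same kind of zero: the separated molecules; all barriers here are electronic energies in the gas phase.

At M06-2X/def2-TZVP one finds a barrier of 7.1 kcal/mol for the 3-fluorophenyl member and of 3.2 kcal/mol for the pentafluorophenyl member; the pentafluorophenyl member's is the lower by 3.9 kcal/mol.

At ωB97M-V/def2-TZVP the calculation gives 7.8 kcal/mol for the 3-fluorophenyl member and 4.1 kcal/mol for the pentafluorophenyl member: the two lie 3.7 kcal/mol apart, and the pentafluorophenyl member has the lower barrier.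

Going from M06-2X/def2-TZVP to ωB97M-V/def2-TZVP, the barrier of the 3-fluorophenyl member moves by +0.7 kcal/mol, that of the pentafluorophenyl member by +0.9 kcal/mol; with its sign, as the pentafluorophenyl member's barrier less the 3-fluorophenyl member's, the gap reads -3.9 kcal/mol and then -3.7 kcal/mol: a move of 0.2 kcal/mol.

Over 173 counted pairs, made of 185 reactions of this class, the median size of a barrier's move is 0.4 kcal/mol, that of a gap's move 0.2 kcal/mol; 0.3 kcal/mol or less is the move of eight gaps in ten; of the 101 pairs whose gap is called at M06-2X/def2-TZVP, the order at ωB97M-V/def2-TZVP is the same in 97, the reverse in none and too close to call in 4; this pair is one of those counted.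

Should a further pair of this class come up, the gap at ωB97M-V/def2-TZVP is estimated as the gap at M06-2X/def2-TZVP, plus or minus 0.3 kcal/mol in eight cases of ten; against a gap's 0.2 kcal/mol, a barrier's own median move is 0.4 kcal/mol: twice as much or more; how true either level is lies outside these numbers.

Worked on this pair: a move of 0.2 kcal/mol, within the allowance of 0.3 kcal/mol; the pentafluorophenyl member has the lower barrier at M06-2X/def2-TZVP and at ωB97M-V/def2-TZVP alike: the order holds.

How often such an estimate holds was counted on some computed cases of the class; for further cases it may hold less often.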